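Let us begin with what the two paths share: the same starting molecule, the same product and the same bonds made and broken, all in one drawing, `C[N+:5]([B-:7](F)(F)[CH2:9][C:2](c1cc(F)cc(F)c1)=[CH2:3])=[CH2:4]>>C[N:5]([B:7](F)F)[CH2:4][CH2:3][C:2](c1cc(F)cc(F)c1)=[CH2:9]`. On the left stands `C[N+:5]([B-:7](F)(F)[CH2:9][C:2](c1cc(F)cc(F)c1)=[CH2:3])=[CH2:4]`. We read it atom by atom. B7 has four neighbours: two fluorines, N5 and the methylene carbon C9. N5 carries a methyl group and is double-bonded to the methylene end C4. C9 is joined to C2, which holds an aryl ring with two fluorines and is double-bonded to the methylene end C3.

Now we trace a loop on the board: C4, N5, B7, C9, C2, C3, and across the gap to C4 again. That makes six atoms. C3-C4 forms, C9-B7 breaks, and the allyl unit has shifted from boron to carbon. C2-C9 rises to a double bond, C3-C2 drops to a single bond, and N5-C4 drops to a single bond. Boron ends up with three neighbours, and the product is `C=C(CCN(C)B(F)F)c1cc(F)cc(F)c1`.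

So where is the fork? It lies in the shape of the ring at the saddle point. On one path the six atoms lie roughly as in the chair form of cyclohexane, and on the other roughly as in its boat form. We call them the allyl shift over the chair and the allyl shift over the boat.

A word on terms goes on the board: by bond order is meant the Wiberg bond order in the IAO basis, by charge the IAO charge, at B3LYP-D3(BJ)/def2-SVP. Then two questions go up beside it. How far has each bond come at each transition state? And how high is each barrier?

Let us take the chair path up to its saddle point. There, C3-C4 stands at 40% of its change in bond order at the transition state of the allyl shift over the chair path, and C9-B7 stands at 24% of its change in bond order. We do the same for the boat path, where C3-C4 stands at 46% of its change in bond order at the transition state of the allyl shift over the boat path, and C9-B7 stands at 36% of its change in bond order.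

Next come the energies. Unless the sentence names something else, read every energy as electronic energy at ωB97M-V/def2-TZVP on geometries from B3LYP-D3(BJ)/def2-SVP in the gas phase and every barrier as measured from the reactant at its lowest located minimum. At the product end of the arrow, the reaction energy in electronic energy between the reactant and the product, each at its lowest located minimum at ωB97M-V/def2-TZVP//B3LYP-D3(BJ)/def2-SVP in the gas phase on the allyl shift over the chair path, -24.2 kcal/mol, and that on the allyl shift over the boat path, -24.2 kcal/mol, are about the same. Then we turn to the two saddle points, and in the calculation, from the allyl shift over the chair path to the allyl shift over the boat path the barrier in electronic energy above the reactant at its lowest located minimum at ωB97M-V/def2-TZVP//B3LYP-D3(BJ)/def2-SVP in the gas phase goes up by 8.0 kcal/mol, from 9.5 kcal/mol to 17.5 kcal/mol. The allyl shift over the chair path is favoured over the allyl shift over the boat path, of the paths computed. We can also write a second pair of barriers on the board, and here the barrier in electronic energy above the reactant at its lowest located minimum at B3LYP-D3(BJ)/def2-SVP in the gas phase on the allyl shift over the boat path, 12.7 kcal/mol, is higher than that on the allyl shift over the chair path, 5.2 kcal/mol.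

What sets the two transition states apart? Let us take C3-C4, the bond being made: the share of its change in bond order that C3-C4 has made at the transition state of the allyl shift over the chair path, 40%, is smaller than that at the transition state of the allyl shift over the boat path, 46%. How do the two bonds stand to each other on the chair path? At the transition state of the allyl shift over the chair path, C3-C4 is further along than C9-B7. And where on its path does each saddle point lie? The transition state of the allyl shift over the chair path is early, and the transition state of the allyl shift over the boat path is central.

The charges come next. For C3 we write down C3 with a charge of -0.31 e at the transition state of the allyl shift over the chair path and C3 with a charge of -0.33 e at the transition state of the allyl shift over the boat path. On the remaining atoms of the list, the two paths are about the same in the charge on C9, the charge on B7 and the charge on C4, all at the transition state.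

Now we come to C9-B7, the bond being broken: the share of its change in bond order that C9-B7 has made at the transition state of the allyl shift over the chair path, 24%, is smaller than that at the transition state of the allyl shift over the boat path, 36%. Does the barrier go along with how far C9-B7 has come at the transition state?

In this pair the lower barrier in electronic energy above the reactant at its lowest located minimum at ωB97M-V/def2-TZVP//B3LYP-D3(BJ)/def2-SVP in the gas phase goes with the smaller share of its change in bond order that C9-B7 has made at the transition state.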